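`C[C:5]1(C)[N:3]=[N:8][C:1](C#N)(C#N)[S:2]1`

Two methyl groups sit on C5 and two cyano groups on C1, the two carbons of the five-membered ring of `C[C:5]1(C)[N:3]=[N:8][C:1](C#N)(C#N)[S:2]1`. The reaction as drawn is `C[C:5]1(C)[N:3]=[N:8][C:1](C#N)(C#N)[S:2]1>>C[C:5](C)=[S+:2][C-:1](C#N)C#N.[N:3]#[N:8]`. The step drawn here, read from left to right, is a loss of dinitrogen from a 2,5-dihydro-1,3,4-thiadiazole to a reactive thiocarbonyl ylide, which goes on to a thiirane in the Barton-Kellogg olefination. Neither C5 nor C1 bears a hydrogen: each has its two substituents, a bond to the ring sulfur S2 and a bond to a ring nitrogen, C5 to N3 and C1 to N8. N3 and N8 are joined to each other by a double bond, and the reactant carries no formal charge. Two bonds break in this step, C5-N3 and N8-C1, and no bond forms between atoms that were separate in the reactant. The ring opens and one molecule becomes two. N3 and N8 leave as `[N:3]#[N:8]`, in which N3-N8 is a triple bond. The other product is the open chain `C[C:5](C)=[S+:2][C-:1](C#N)C#N`. In it, C5-S2 rises to a double bond, S2 bears a formal positive charge and C1 bears a formal negative charge.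

In the steps of this class one molecule passes through the saddle point; either barrier is a height above the reactant at its lowest located minimum; energies, harmonic frequencies and geometries are from B3LYP-D3(BJ)/def2-SVP, the gas ideal, 1 atm, 298.15 K. To the electronic barrier are added the changes in zero-point energy and thermal enthalpy and the entropy term, which is minus the temperature times the change in entropy. A correction of -1.4 kcal/mol leads from this step's barrier of 9.4 kcal/mol in electronic energy to 8.0 kcal/mol in free energy. The median of the corrections over 36 counted steps of this class is -2.4 kcal/mol; between -3.5 kcal/mol and -1.8 kcal/mol lie four of five; the step told here lies over that range. Take 2.4 kcal/mol off a further step's electronic barrier to estimate its barrier in free energy; of the class's counted steps at least four in five lay within the margin, 1.1 kcal/mol. Tried on this step: 9.4 kcal/mol with 2.4 kcal/mol taken off comes to 7.0 kcal/mol; the calculation gives 8.0 kcal/mol: 1.0 kcal/mol off, inside the margin; the margin is the greater distance from the median to an end of the range, so a step past the end nearer the median may still fall inside it.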